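Drawn: `C[C@@H:6](c1ccoc1)[C:9](=O)[CH:7]=[N+:4]=[N-:1]>>C[C@@H:6](c1ccoc1)[CH:7]=[C:9]=O.[N:4]#[N:1]`. C9 is the carbonyl carbon of a ketone: it bears the oxygen and has a carbon on each side. On one side sits C7, which carries one hydrogen and the diazo group, with N4 bound to C7 and N1 at the end of the chain; the formal plus charge is on N4, the formal minus on N1. On the other side sits C6, a stereocentre with one hydrogen, a methyl group and a furan ring. That ring has five atoms, one of them oxygen, and it is attached to C6 through a ring carbon with no bond to the ring oxygen. Now the changes. C7-N4 breaks, N1-N4 rises to a triple bond, and N4 leaves with N1 as dinitrogen, the small product. C6-C9 breaks, and C6 moves over to C7, where C6-C7 forms. New in the other product: C9-C7 rises to a double bond, which makes it a ketene, with C9 now bearing C7 and the oxygen, and C7 bearing C6 and its hydrogen.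

Of this reaction's class 47 reactions are computed by us and summarised on a card (the numbers of one class's reactions, counted together); each is, as drawn, a Wolff rearrangement; without exception they start from a diazoketone whose carbonyl carbon is bound to a CH2 group or a saturated CH group. Energies are electronic energies at ωB97M-V/def2-TZVP//B3LYP-D3(BJ)/def2-SVP in the gas phase; a barrier counts from the minimum at the reactant end of the path. The card's barriers have a median of 33.9 kcal/mol; eight of ten lie between 32.7 kcal/mol and 37.0 kcal/mol. On its own members, one left out at a time, the card's estimate errs by 1.4 kcal/mol on the mean and stays within two kcal/mol for 81% of them. Left out in its turn, this reaction is given 33.9 kcal/mol. This reaction's own calculation finds a barrier of 34.1 kcal/mol. Held against the range that eight in ten of the card's barriers fill, this barrier lies inside it. The estimate missed by 0.2 kcal/mol, too low; that is smaller than the card's mean error of 1.4 kcal/mol. At the saddle point, C6-C7: between 2.21 Å and 2.28 Å in eight of ten of the card's reactions, 2.24 Å by the card's estimate, 2.25 Å in the calculation; C6-C9: between 1.59 Å and 1.66 Å in eight of ten of the card's reactions, 1.61 Å by the card's estimate, 1.62 Å in the calculation; C7-N4: between 2.09 Å and 2.22 Å in eight of ten of the card's reactions, 2.16 Å by the card's estimate, 2.09 Å in the calculation.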